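Let us put the step on the board and read it from left to right: `CC(=O)OC[SiH2:5][N:3](C)[C:9](C)=[O:8]>>CC(=O)OC[SiH2:5][O:8]/[C:9](C)=[N:3]/C`. The forecaster pictured a cyclic transition state with Si5, N3, C9 and O8 all bound together. As drawn, from left to right, this step is a 1,3-shift of a silyl group from nitrogen to oxygen.

Let us go through what is drawn, atom by atom. On the left, Si5 carries two hydrogens, N3, and a methylene group that links it to the ester group. N3 carries a methyl group and C9. C9 carries a methyl group of its own and a double bond to O8. On the right, Si5 keeps its two hydrogens and its methylene group, but its partner is now O8. O8 is joined to C9 by a single bond, and C9 is joined to N3 by a double bond, with the methyl group still on N3. So the bond Si5-O8 forms and the bond Si5-N3 breaks. N3-C9 rises to a double bond, and C9-O8 drops to a single bond.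

What would someone with only these drawings say next? The forecaster reasoned that Si5 would readily expand its coordination. It reasoned that Si5 would be effectively pentacoordinate at the saddle point. Si5-N3 and Si5-O8 should then both be long and both be partly made at once. Si5-N3 should be clearly stretched, and Si5-O8 should stay appreciably longer than a normal silicon-oxygen bond. The forecaster thought that silicon would bind oxygen more strongly than nitrogen, and it expected the right-hand side to be somewhat more stable. That should make the step mildly downhill and should keep the transition state from being late. The forecaster argued that the cyclic geometry would still force the bonds to lengthen. It concluded that the transition state would lie near the middle of the coordinate. The forecaster judged that the small ring and the loss of amide conjugation would make up the barrier.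

Now we turn to the calculation, and we start at the saddle point itself. What stands there? The optimised structure has a single imaginary frequency of 245i cm-1. For the bond that goes, our starting mark is Si5-N3 at 1.82 Å at the reactant end of the path. At the saddle point the breaking bond reaches Si5-N3 at 1.98 Å at the transition state; the forecast of 2.02 Å for Si5-N3 proved 0.04 Å too long, which counts as a hit. Across the board, for the forming bond, the calculation has Si5-O8 at 2.00 Å. The forecast of 1.95 Å for Si5-O8 proved 0.05 Å too short, which counts as a hit. At the far end of the path we find Si5-O8 at 1.74 Å at the product end of the path.

Lengths tell us where the atoms are, so how far have the bonds come in their own terms? By bond order is meant the Wiberg bond order in the IAO basis, by charge the IAO charge, at B3LYP-D3(BJ)/def2-SVP. At the saddle point the forming bond carries a bond order of 0.39 for Si5-O8 at the transition state, and the breaking bond carries a bond order of 0.49 for Si5-N3. The two bonds to C9 stand at a bond order of 1.49 for N3-C9 and a bond order of 1.34 for C9-O8. Si5-O8 has covered 56% of the way to its product bond order, and Si5-N3 has covered 34% of the way to its product bond order. The two forming and breaking bonds have made 45% of their change in bond order on average. The blind forecast that the transition state would be central holds: the transition state is central.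

What about the motion through the saddle? Si5-O8 makes up 71% of the stretching of the two forming and breaking bonds in the imaginary mode, and Si5-N3 makes up 29% of the stretching of the two forming and breaking bonds in the imaginary mode. And how do the events line up along the path? The path has a single stage. Along the path Si5-O8 changes before Si5-N3, and at the transition state, Si5-N3 is less advanced than Si5-O8. The board also gets a synchronicity of 0.75 at the transition state.

Next come the charges, atom by atom. We begin with Si5 with a charge of 0.88 e at the reactant end of the path, N3 with a charge of -0.44 e and O8 with a charge of -0.51 e. At the saddle point the same atoms have Si5 with a charge of 0.92 e at the transition state, N3 with a charge of -0.37 e and O8 with a charge of -0.53 e.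

We come now to the energies. What follows is electronic energy at ωB97M-V/def2-TZVP on geometries from B3LYP-D3(BJ)/def2-SVP in the gas phase, with each barrier counted from the reactant at its lowest located minimum, wherever nothing else is named. For the step as a whole we have a 3.4 kcal/mol reaction energy between the reactant and the product, each at its lowest located minimum, in electronic energy at ωB97M-V/def2-TZVP//B3LYP-D3(BJ)/def2-SVP in the gas phase. At this level the step is uphill, so the forecast of a more stable right-hand side and a mildly downhill step does not hold. For the climb itself the calculation yields a 15.1 kcal/mol barrier above the reactant at its lowest located minimum, in electronic energy at ωB97M-V/def2-TZVP//B3LYP-D3(BJ)/def2-SVP in the gas phase. The blind forecast of 23.0 kcal/mol for the barrier in electronic energy above the reactant at its lowest located minimum at ωB97M-V/def2-TZVP//B3LYP-D3(BJ)/def2-SVP in the gas phase proved 7.9 kcal/mol too high.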